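On seeing the structures, the forecaster thought first of the ring itself. The reactant `O=[C:8]1[NH:4]C[CH:5]=[N:3]N1` is a six-membered ring. In it the carbonyl carbon C8 stands between two nitrogens. One of these is N4, which also carries a hydrogen and is joined to the saturated ring carbon. The other is joined to N3, and N3 holds the ring's double bond to C5. The product `O=[C:8]1N[N:3]1[C@H:5]1C[NH:4]1` contains two three-membered rings joined through the bond between N3 and C5. To get there, N4-C8 breaks, C8-N3 forms and closes a three-membered ring of the carbonyl carbon and two nitrogens, and N4-C5 forms and closes a three-membered ring of one nitrogen and two carbons. C5-N3 drops to a single bond, and C5 becomes a saturated stereocentre. The four reacting atoms N3, C5, N4 and C8 make up a ring of four atoms at the transition state.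

The forecaster reasoned that the bond to be broken is an amide-type bond, and that the delocalisation of the nitrogen lone pair into the carbonyl group would have to be given up. It reasoned that two small rings would be built at once, and that one of them would force the carbonyl carbon toward acute angles. The forecaster held that no conjugative gain would offset this cost, so the product should be a high-energy isomer of the reactant. It also thought that the carbonyl oxygen would give no help to the motion at C8. The barrier was expected to be that of a forced rearrangement building two small rings in a single event. The forecaster argued that a product of such high energy should lend its look to the transition state, so the saddle point was expected to be late. The new contact between C8 and N3 should then already be fairly short. The old link between N4 and C8 was expected to be stretched beyond its resting length yet still partly intact, since the forecaster assumed that the new bond from N4 to C5 would have to compensate.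

The geometry comes first. At the outset the calculation gives an N4-C8 distance of 1.37 Å at the reactant end of the path. The saddle point shows N4-C5 at 1.51 Å and C8-N3 at 1.79 Å and N4-C8 at 1.76 Å at the transition state. The product side of the calculation gives a C8-N3 distance of 1.38 Å at the product end of the path and an N4-C5 distance of 1.45 Å. For what follows, by bond order is meant the Wiberg bond order in the IAO basis, by charge the IAO charge, at B3LYP-D3(BJ)/def2-SVP. The calculation finds an N4-C5 bond order of 0.83 at the transition state, with a C8-N3 bond order of 0.44 and an N4-C8 bond order of 0.55. For the former double bond it gives a C5-N3 bond order of 1.10. Expressed as progress, N4-C5 stands at 84% of its change in bond order, while C8-N3 stands at 42% of its change in bond order. For the breaking bond, N4-C8 stands at 53% of its change in bond order. As for the sequence, along the path C8-N3 lags behind N4-C5, and the path runs in one stage. Over all three bonds, the three forming and breaking bonds have made 60% of their change in bond order on average at the transition state. The charges tell where the electrons go. On the imine nitrogen the calculation gives a charge of -0.16 e on N3 at the reactant end of the path and a charge of -0.42 e on N3 at the transition state. On its carbon partner it gives a charge of -0.04 e on C5 at the reactant end of the path and a charge of 0.11 e on C5 at the transition state.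

The energies remain. By convention, barriers are counted from the minimum at the reactant end of the path; unless something else is named they are given in electronic energy, in the gas phase, at ωB97M-V/def2-TZVP//B3LYP-D3(BJ)/def2-SVP. The calculation gives a barrier of 101.3 kcal/mol in electronic energy above the minimum at the reactant end of the path at ωB97M-V/def2-TZVP//B3LYP-D3(BJ)/def2-SVP in the gas phase. For the step as a whole it gives a reaction energy of 68.7 kcal/mol in electronic energy between the minima at the two ends of the path at ωB97M-V/def2-TZVP//B3LYP-D3(BJ)/def2-SVP in the gas phase.

The verdicts can now be taken item by item. On the height of the climb, the blind forecast of 72.0 kcal/mol for the barrier in electronic energy above the minimum at the reactant end of the path at ωB97M-V/def2-TZVP//B3LYP-D3(BJ)/def2-SVP in the gas phase came out 29.3 kcal/mol too low. On the forming bond of the carbonyl-containing ring, the blind forecast of 1.95 Å for C8-N3 at the transition state came out 0.16 Å too long. On the breaking bond, the forecast of 1.85 Å for N4-C8 came out 0.09 Å too long, which counts as a hit. On the place of the saddle point along the path, the blind forecast that the transition state would be late does not hold: the saddle point is central.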